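`C[C:2]#[N+:6][N-:9][C:8](C(F)(F)F)=[C:10](C)[CH3:4]`

Study notes, reading the drawing. C2, the nitrile carbon, carries a methyl group. C8, the vinyl carbon bonded to N9, carries the trifluoromethyl group. C10, the far vinyl carbon, carries two methyl groups, and C4 with its H4 is the carbon of one of them. The reaction as drawn: `C[C:2]#[N+:6][N-:9][C:8](C(F)(F)F)=[C:10](C)[CH3:4]>>C/[CH:2]=[N:6]/[N:9]=[C:8](/C(F)(F)F)[C:10](C)=[CH2:4]`. As drawn, from left to right, this step is a [1,6] shift of hydrogen from a methyl group, cis to the dipole on the far carbon of the vinyl group, to the nitrile carbon of an N-vinyl nitrile imine, giving an azine. This shift is one of two rival steps of this nitrile imine, and this calculation does not show it to beat the other, ring closure to a 4H-pyrazole.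

Left side: one molecule, the nitrile imine, with formal charges on two neighbouring atoms, plus on N6 and minus on N9. N6-C2 is drawn as a triple bond here, and C10-C8 is the vinyl double bond. Right side: one molecule, the azine, with no formal charge on any atom. It is an open chain, and the nitrile carbon C2 has become an imine-type carbon with the former H4 on it.

New on the product side is H4-C2, and H4-C4 is gone: one bond forms and one breaks. The rest of the change in the drawing is a redistribution of bond types along the chain. N6-C2 is drawn as a double bond on the right. C8-N9 rises to a double bond. C10-C8 drops to a single bond. C4-C10 rises to a double bond, which leaves C4 as a methylene end in an isopropenyl group on C8.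

The geometries, the harmonic frequencies and the energies all come from one level, B3LYP-D3(BJ)/def2-SVP in the gas phase; throughout this class one molecule becomes another; a reaction energy here is the product side's energy less the reactant side's, taken between the reactant and the product, each at its lowest located minimum. For this step the calculation gives a reaction energy of -18.9 kcal/mol in electronic energy and of -18.1 kcal/mol with zero-point energy: its correction is +0.8 kcal/mol. Every vibration keeps some energy even at absolute zero, its zero-point energy, and the correction is the change of that energy; as many molecules leave as entered, and what changes is how stiff the vibrations are. Leaving the class aside and counting all 17,607 computed steps in which one molecule becomes another, none larger than 26 non-hydrogen atoms, the middle one of the corrections is 0.0 kcal/mol; four in five stay between -0.9 kcal/mol and +1.9 kcal/mol; where no class is known, the rule by the count of molecules adds nothing to the electronic reaction energy; keep a margin of 1.9 kcal/mol. In this one class 99 steps are counted: median correction +0.7 kcal/mol, four fifths of them between +0.3 kcal/mol and +1.0 kcal/mol; the step told here stands inside that range. The class's rule gives a further step's reaction energy with zero-point energy as its electronic reaction energy plus 0.7 kcal/mol, and its margin is 0.4 kcal/mol, and at least four in five of the counted corrections lie that near the median; the margins told here describe the correction's spread, not the reaction energy's accuracy; the class's margin, 0.4 kcal/mol, is more than half of its median correction's 0.7 kcal/mol: the class's rule tells the sign of the correction rather than its size. This step by the count of molecules: -18.9 kcal/mol unchanged, against -18.1 kcal/mol from the calculation, a gap of 0.8 kcal/mol, inside the count's margin of 1.9 kcal/mol. The class's rule yields -18.9 kcal/mol plus 0.7 kcal/mol, that is -18.2 kcal/mol, and leaves 0.1 kcal/mol to the computed -18.1 kcal/mol: inside the class's margin of 0.4 kcal/mol; the nearer estimate is the class's.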